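`[H]/N=[C:8](/[N:4]=[C:2](\C)N)[C:7](N)=O`

The bonds to be made and broken lie among C2, N4, C7 and C8, and the drawn reaction names them: `[H]/N=[C:8](/[N:4]=[C:2](\C)N)[C:7](N)=O>>C[C:2](N)([N:4]=[C:8]=N)[C:7](N)=O`. The class of this step gathers steps that start from one molecule, drawn from two public data sets and recomputed at one level, in each of which, as here, a carbon-carbon bond forms, a carbon-carbon bond breaks, a carbon-nitrogen single bond becomes a double bond and a carbon-nitrogen double bond becomes a single bond. For the class it counts which bonds change and which of them share an atom, nothing else in the molecule; no member has more than 10 non-hydrogen atoms. The reactant is an open chain with no ring in it. C8 carries three bonds: a double bond to a nitrogen that bears one hydrogen, a single bond to N4 and a single bond to C7. C7 is the carbon of a primary amide group, with a double bond to oxygen and a single bond to an amino nitrogen. N4 bears no hydrogen and links C8 to C2, with its double bond on the C2 side. C2 carries a methyl group and an amino group. C7-C2 forms and C7-C8 breaks, which takes the amide group off C8 and puts it on C2. C8-N4 rises to a double bond and C2-N4 drops to a single bond. At the saddle point the reacting atoms C7, C8, N4 and C2 form a ring of four atoms. In the product C2 is a saturated carbon with four single bonds, to the methyl group, the amino group, N4 and C7, and C8 bears two double bonds, one to N4 and one to the nitrogen that carries the hydrogen, a carbodiimide unit. One level throughout, B3LYP-D3(BJ)/def2-SVP, geometries and harmonic frequencies included; 298.15 K, an ideal gas at 1 atm; in this class one molecule passes through the saddle point; each barrier is taken from the minimum at the reactant end of the path. A Gibbs free energy of activation adds to the electronic barrier the changes in zero-point energy, thermal enthalpy and, times minus the temperature, entropy. The electronic barrier of this step, 76.6 kcal/mol, becomes 74.2 kcal/mol in free energy: the correction amounts to -2.4 kcal/mol. 139 of this class's steps give a median correction of -2.2 kcal/mol; their middle four fifths span -4.0 kcal/mol to -0.6 kcal/mol; the step told here lies inside that range. For a further step of the class: its electronic barrier less 2.2 kcal/mol, margin 1.8 kcal/mol: enough in at least four of five counted steps. Here: 74.4 kcal/mol with the median correction, 74.2 kcal/mol by the calculation: 0.2 kcal/mol apart, inside the margin.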